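How do I work out what separates the endo path from the exo path in this reaction?

Let us begin with what the drawing tells us, before any energy comes in. The diene is `[CH2:3]=[CH:6][CH:7]=[CH2:4]`. Its two ends, C3 and C4, are plain methylene ends with no substituent, and the inner carbons C6 and C7 each carry one hydrogen. The partner is `COC(=O)C[CH:5]=[O:8]`. Its reacting group is an aldehyde, with C5 as the carbonyl carbon and O8 as its oxygen. C5 carries one hydrogen and a methylene, and that methylene carries the ester group. So a methylene stands between the ester group and C5, and the ester group is bonded to none of the reacting atoms.

Now put the two molecules together: `[CH2:3]=[CH:6][CH:7]=[CH2:4].COC(=O)C[CH:5]=[O:8]>>COC(=O)C[C@H:5]1[CH2:3][CH:6]=[CH:7][CH2:4][O:8]1`. Two bonds form, C3-C5 and C4-O8. Walk around the new ring and you meet C5, C3, C6, C7, C4 and O8, six atoms, with O8 joined back to C5. C6-C7 rises to a double bond. C3-C6 and C7-C4 each drop to a single bond, and C5-O8 drops to a single bond as well. The arm with the ester group stays on C5.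

Where, then, is the fork? Both paths make these same bonds and reach the same product, `COC(=O)C[C@H]1CC=CCO1`. The drawing gives them one set of bonds, and they differ by name, endo and exo, a name that belongs to the transition state.

What would one say from the structures alone? The forecaster reasoned that the methylene would break conjugation between the ester group and the reacting carbonyl. It reasoned that the usual endo advantage would therefore be largely absent. The forecaster thought that contact between the arm and the diene hydrogens would count slightly against endo. It thought that electrostatic attraction and dispersion would count slightly for endo. The forecaster judged that these effects would nearly cancel, and it expected the two barriers to be very close.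

What follows is electronic energy at ωB97M-V/def2-TZVP on geometries from B3LYP-D3(BJ)/def2-SVP in the gas phase, with each barrier counted from the separated molecules, wherever nothing else is named. On the two barriers, the blind forecast that the two barriers would come out about the same holds: the barrier in electronic energy above the separated molecules at ωB97M-V/def2-TZVP//B3LYP-D3(BJ)/def2-SVP in the gas phase on the endo path, 23.3 kcal/mol, and that on the exo path, 24.1 kcal/mol, are about the same. Put as a gap, the barrier in electronic energy above the separated molecules at ωB97M-V/def2-TZVP//B3LYP-D3(BJ)/def2-SVP in the gas phase of the exo path and that of the endo path lie 0.8 kcal/mol apart, which counts as about the same. The endo path and the exo path lie too close to name a winner.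

Next, look at the transition states themselves. On each path the reacting atoms form a ring of six atoms. One convention comes before we compare how far the bonds have come: bond orders are Wiberg bond orders in the IAO basis, at B3LYP-D3(BJ)/def2-SVP. The two paths are about the same in the C3-C5 distance, the C4-O8 distance, the mean share of their change in bond order that the two forming bonds have made and the synchronicity, all at the transition state. As for the position on the path, the transition state is central in both paths.

Now turn from the saddle points to the product. The reaction energy in electronic energy between the separate, relaxed molecules of the two sides at ωB97M-V/def2-TZVP//B3LYP-D3(BJ)/def2-SVP in the gas phase on the endo path, -28.0 kcal/mol, and that on the exo path, -28.4 kcal/mol, are about the same. One last comparison sets the two barriers side by side again: the barrier in electronic energy above the separated molecules at B3LYP-D3(BJ)/def2-SVP in the gas phase on the endo path, 17.7 kcal/mol, and that on the exo path, 17.2 kcal/mol, are about the same.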